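Look first at what sits around the reacting atoms. In `C=CCN1C(=O)[CH:5]=[CH:8]C1=O` the carbons C5 and C8 share a double bond inside a five-membered imide ring, and each of them is joined to a carbonyl carbon. The allyl group hangs on the ring nitrogen, away from both. The other molecule is `[CH2:1]=[N+:6]=[N-:9]`, a methylene end C1 and a terminal nitrogen N9 on either side of N6. Which bonds must appear? C1-C5 forms and N9-C8 forms, so a second five-membered ring is fused onto the imide, giving `C=CCN1C(=O)[C@H]2N=NC[C@H]2C1=O`.

How high would you put the climb from the drawings alone? The forecaster reasoned that two carbonyl groups locked in a ring make the double bond electron-poor and well suited to the carbon end of the dipole. It reasoned that C5 and C8 relax as they become tetrahedral, and that this should lower the barrier and make the product side lie deeper. The forecaster judged the allyl group too remote to count. It argued that two sigma bonds are bought with two pi bonds, so the reaction energy should be clearly negative.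

Before any number, fix the convention: barriers are counted from the separated molecules; unless something else is named they are given in electronic energy, in the gas phase, at ωB97M-V/def2-TZVP//B3LYP-D3(BJ)/def2-SVP. At the saddle point the calculation finds a barrier of 7.7 kcal/mol in electronic energy above the separated molecules at ωB97M-V/def2-TZVP//B3LYP-D3(BJ)/def2-SVP in the gas phase. On the climb, the blind forecast of 9.0 kcal/mol for the barrier in electronic energy above the separated molecules at ωB97M-V/def2-TZVP//B3LYP-D3(BJ)/def2-SVP in the gas phase was 1.3 kcal/mol too high, which counts as a hit. For the whole step you get a -40.3 kcal/mol reaction energy in electronic energy between the separate, relaxed molecules of the two sides at ωB97M-V/def2-TZVP//B3LYP-D3(BJ)/def2-SVP in the gas phase. The blind forecast of -40.0 kcal/mol for the reaction energy in electronic energy between the separate, relaxed molecules of the two sides at ωB97M-V/def2-TZVP//B3LYP-D3(BJ)/def2-SVP in the gas phase was 0.3 kcal/mol too high, which counts as a hit.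

Now change the kind of energy. Zero-point energy is the vibrational energy that a molecule keeps even in its lowest vibrational state. With it included you read a barrier of 9.7 kcal/mol in electronic energy with zero-point energy above the separated molecules at ωB97M-V/def2-TZVP//B3LYP-D3(BJ)/def2-SVP in the gas phase. The next kind yields a barrier of 8.9 kcal/mol in enthalpy above the separated molecules at ωB97M-V/def2-TZVP//B3LYP-D3(BJ)/def2-SVP in the gas phase. What does the free energy do? The same saddle point now carries a barrier of 20.8 kcal/mol in free energy (harmonic, 1 atm) above the separated molecules at ωB97M-V/def2-TZVP//B3LYP-D3(BJ)/def2-SVP in the gas phase. Treat the low modes differently and it becomes a barrier of 21.6 kcal/mol in free energy (low modes after Grimme, 1 atm) above the separated molecules at ωB97M-V/def2-TZVP//B3LYP-D3(BJ)/def2-SVP in the gas phase. Switch the standard state of the harmonic value and you have a barrier of 18.9 kcal/mol in free energy (harmonic, 1 M) above the separated molecules at ωB97M-V/def2-TZVP//B3LYP-D3(BJ)/def2-SVP in the gas phase.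

And from where do you count? Start at the complex, and the calculation reports a barrier of 12.8 kcal/mol in electronic energy above the complex of the two partners at ωB97M-V/def2-TZVP//B3LYP-D3(BJ)/def2-SVP in the gas phase.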